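`CO[C@@:1]12[CH:4]=[CH:11][C@@H:3]([O:8][C:5]1=O)[CH:9]=[C:6]2C`

C1-C5 and C3-O8 are the two bonds to look at in `CO[C@@:1]12[CH:4]=[CH:11][C@@H:3]([O:8][C:5]1=O)[CH:9]=[C:6]2C>>CO[c:1]1[cH:4][cH:11][cH:3][cH:9][c:6]1C.O=[C:5]=[O:8]`. As drawn, from left to right, this step is a retro-Diels-Alder loss of carbon dioxide from the bicyclic adduct of a 2-pyrone and an alkyne.

On the left stands one molecule, a bicycle in which C1 and C3 are joined by three bridges of two atoms each: C4 and C11 with a double bond between them, C6 and C9 with a second double bond, and C5 and O8, an ester link in which C5 carries the carbonyl oxygen. C1 carries a methoxy group and is bonded to C5. C3 carries one hydrogen and is bonded to O8. C6, the neighbour of C1, carries a methyl group. On the product side C1-C5 is gone and C3-O8 is gone, and no pair of atoms is newly joined: every bond on the right links atoms that are already bonded on the left. The right side holds two separate molecules. One is a benzene ring made of C1, C4, C11, C3, C9 and C6, with the methoxy and methyl groups on neighbouring carbons. The other is carbon dioxide, made of C5, O8 and the carbonyl oxygen, and in it O8-C5 rises to a double bond.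

The two levels differ in how the energy is computed, not in the structures: the geometries are those of B3LYP-D3(BJ)/def2-SVP; a reaction energy is the difference between the separate, relaxed molecules of the two sides; electronic energies in the gas phase are used throughout. For this step the calculation gives a reaction energy of -51.5 kcal/mol at B3LYP-D3(BJ)/def2-SVP and of -56.9 kcal/mol at B3LYP-D3(BJ)/def2-TZVP; that is a shift of -5.4 kcal/mol. In this class, with 367 steps counted, the shift has a median of -5.2 kcal/mol, eight of ten from -6.1 kcal/mol to -4.8 kcal/mol; among those counted, this step lies inside that span. With a further step of this class in hand, take 5.2 kcal/mol off the value at B3LYP-D3(BJ)/def2-SVP, and the result estimates that step's reaction energy at B3LYP-D3(BJ)/def2-TZVP, give or take 0.9 kcal/mol, that span's farthest reach from its median; that margin is on the change of level alone. Applied to this step, the rule turns -51.5 kcal/mol into -56.7 kcal/mol (less 5.2 kcal/mol), where B3LYP-D3(BJ)/def2-TZVP gives -56.9 kcal/mol; the two values lie 0.2 kcal/mol apart, inside the margin. This step's reaction energy is better taken from ωB97M-V/def2-TZVP, which on the same geometries gives -47.2 kcal/mol.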